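`COC(=O)[C:2](C#N)=[N+:9]=[N-:1].N#CC[CH:6]=[CH2:8]`

Let us take this case bond by bond. Two bonds have to be made: C2-C8 forms and N1-C6 forms. Nothing is marked as breaking outright. Now look at the two molecules that bring these atoms. One partner is `COC(=O)[C:2](C#N)=[N+:9]=[N-:1]`: C2 carries a methyl ester group and a cyano group, and it is joined to N9, which in turn is joined to the terminal N1. As drawn, N9 bears the positive formal charge and N1 the negative one. The other partner is `N#CC[CH:6]=[CH2:8]`: a carbon-carbon double bond between C6 and the methylene end C8, with a cyanomethyl group attached to C6.

What does the product look like? It is `COC(=O)[C@:2]1(C#N)[N:9]=[N:1][C@H:6](CC#N)[CH2:8]1`. Follow the ring round and you meet C2, N9, N1, C6 and C8, five atoms as drawn. In the drawings C8-C6 drops to a single bond, and C2-N9 drops to a single bond as well. The ester group and the cyano group stay on C2, the cyanomethyl group stays on C6.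

That leaves you with three questions. Do the two new bonds change together or one after the other? Where on the path does the transition state lie? And how high is the barrier?

You need two conventions for the walk. For the energies, what follows is electronic energy at B3LYP-D3(BJ)/def2-SVP in the gas phase wherever nothing else is named, with each barrier counted from the complex of the two partners. For the bonds, the bond orders are of Wiberg's kind, in the IAO basis.

Start at the reactant end and look at the two gaps that have to close, from C2 to C8 and from N1 to C6. How wide are they there? In the calculation, 3% into the stretch of the path in which the bonds change, the electronic energy at B3LYP-D3(BJ)/def2-SVP in the gas phase stands at 10.0 kcal/mol above the complex of the two partners; C2-C8 is 2.61 Å long (bond order 0.06), N1-C6 is 2.54 Å long (0.06).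

Where is the top? The computed path shows that the transition state comes at 43% of the stretch of the path in which the bonds change. By the same measure, judged by how far the bond changes have come, the transition state is early. The reacting atoms make a ring of five atoms there, with the ester carbonyl group s-trans to the C2-N9 bond. How high is it? The climb comes out as a barrier of 21.1 kcal/mol in electronic energy above the complex of the two partners at B3LYP-D3(BJ)/def2-SVP in the gas phase. On the same geometries a second treatment yields a barrier of 24.2 kcal/mol in electronic energy above the complex of the two partners at ωB97M-V/def2-TZVP//B3LYP-D3(BJ)/def2-SVP in the gas phase.

Now go to the product end and look at the same two contacts again. Near the end of the stretch, 98% into the stretch of the path in which the bonds change, the electronic energy at B3LYP-D3(BJ)/def2-SVP in the gas phase stands at 10.5 kcal/mol below the complex of the two partners; C2-C8 is 1.63 Å long (bond order 0.92), N1-C6 is 1.60 Å long (0.91).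

Set the two points side by side for yourself, contact by contact. What remains is the question of sequence. Is one of the new bonds the pacemaker? On this the calculation is plain: along the path C2-C8 and N1-C6 change together.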